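`C[C:5](C)([S@@+:9](c1ccc(C#N)cc1)[CH2-:3])[CH3:4]`

Sulfur S9 bears three groups: a para-cyanophenyl ring, the methylene carbon C3 and the tertiary carbon C5 of a tert-butyl group. S9 carries the formal positive charge and C3 the formal negative one. C5 holds two methyl groups beside the methyl carbon C4, and C4 holds H4.

Which bonds change? The step as drawn is `C[C:5](C)([S@@+:9](c1ccc(C#N)cc1)[CH2-:3])[CH3:4]>>N#Cc1ccc([S:9][CH3:3])cc1.C[C:5](C)=[CH2:4]`.

As drawn, from left to right, this step is an alpha',beta elimination of a free sulfonium ylide over five centres, the ylide carbon taking the beta hydrogen, giving an alkene and a sulfide.

The H4-C3 bond forms. H4-C4 and C5-S9 break, and C4-C5 rises to a double bond.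

How hard should this be? The forecaster reasoned that the very strong carbanion at C3 should take H4 easily from C4. It pictured a compact cyclic arrangement of C3, S9, C5, C4 and H4. It judged the tert-butyl group ideal for leaving. The forecaster expected the cyanophenyl group to stabilise the carbanion in the reactant and so to raise the barrier against a plain alkyl ylide.

Which way should the energy of the whole step go? The forecaster pictured the reactant as a species with separated charges. It expected the neutralisation of those charges to make the step run downhill. It expected a further gain from a strong new carbon-hydrogen bond and a new carbon-carbon double bond replacing a weak carbon-sulfur bond and a carbon-hydrogen bond.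

What does the calculation give for the barrier? Here the level is ωB97M-V/def2-TZVP//B3LYP-D3(BJ)/def2-SVP in the gas phase, energies are told in electronic energy and a barrier is measured from the reactant at its lowest located minimum, save where something else is named. The climb to the saddle point comes out as a barrier of 19.3 kcal/mol at ωB97M-V/def2-TZVP//B3LYP-D3(BJ)/def2-SVP in the gas phase, in electronic energy, above the reactant at its lowest located minimum. The blind forecast of 22.0 kcal/mol for the barrier in electronic energy above the reactant at its lowest located minimum at ωB97M-V/def2-TZVP//B3LYP-D3(BJ)/def2-SVP in the gas phase was 2.7 kcal/mol too high.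

What becomes of that number when other kinds of energy replace the bare electronic energy? Zero-point energy enters at the start, with a barrier of 17.3 kcal/mol at ωB97M-V/def2-TZVP//B3LYP-D3(BJ)/def2-SVP in the gas phase, in electronic energy with zero-point energy, above the reactant at its lowest located minimum. The enthalpy of activation is the heat content of the saddle point minus that of the reactant, with thermal energy and the pressure-volume term included on top of the zero-point energy. The calculation places it at a barrier of 17.0 kcal/mol at ωB97M-V/def2-TZVP//B3LYP-D3(BJ)/def2-SVP in the gas phase, in enthalpy, above the reactant at its lowest located minimum. Free energy comes next, as a barrier of 16.8 kcal/mol at ωB97M-V/def2-TZVP//B3LYP-D3(BJ)/def2-SVP in the gas phase, in free energy (harmonic, 1 atm), above the reactant at its lowest located minimum. A different handling of the low modes yields a barrier of 17.2 kcal/mol at ωB97M-V/def2-TZVP//B3LYP-D3(BJ)/def2-SVP in the gas phase, in free energy (low modes after Grimme, 1 atm), above the reactant at its lowest located minimum. With the other standard state, the harmonic treatment stands at a barrier of 16.8 kcal/mol at ωB97M-V/def2-TZVP//B3LYP-D3(BJ)/def2-SVP in the gas phase, in free energy (harmonic, 1 M), above the reactant at its lowest located minimum. The same standard state with the low modes treated after Grimme leaves a barrier of 17.2 kcal/mol at ωB97M-V/def2-TZVP//B3LYP-D3(BJ)/def2-SVP in the gas phase, in free energy (low modes after Grimme, 1 M), above the reactant at its lowest located minimum.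

Where does the step lead?

The path ends with a reaction energy of -36.8 kcal/mol at ωB97M-V/def2-TZVP//B3LYP-D3(BJ)/def2-SVP in the gas phase, in electronic energy, between the minima at the two ends of the path.

The geometry method returns a reaction energy of -41.6 kcal/mol at B3LYP-D3(BJ)/def2-SVP in the gas phase, in electronic energy, between the minima at the two ends of the path.

The step also has a reaction energy of -31.2 kcal/mol at ωB97M-V/def2-TZVP//B3LYP-D3(BJ)/def2-SVP in the gas phase, in electronic energy, between the separate, relaxed molecules of the two sides.

The blind forecast of -28.0 kcal/mol for the reaction energy in electronic energy between the separate, relaxed molecules of the two sides at ωB97M-V/def2-TZVP//B3LYP-D3(BJ)/def2-SVP in the gas phase was 3.2 kcal/mol too high.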